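The bonds that have to be made and broken stand in this labelled reaction, `N#Cc1cccc([C@H:6]2[CH:11]=[CH:7][CH2:5][CH:8]=[CH:2]2)c1>>N#Cc1cccc(-[c:6]2[cH:11][cH:7][cH:5][cH:8][cH:2]2)c1.[H][H]`.

As drawn, from left to right, this step is a loss of dihydrogen from a cyclohexa-1,4-diene to an arene.

Which bonds to hydrogen change? One bond forms, H6-H5, and it joins two hydrogens that start on different ring carbons. Two bonds break, H6-C6 and C5-H5. Each of these two carbons gives up one hydrogen, and the pair leaves as the dihydrogen `[H][H]`.

What does the starting molecule look like? The diene `N#Cc1cccc([CH:6]2[CH:11]=[CH:7][CH2:5][CH:8]=[CH:2]2)c1` has a six-membered carbon ring with two double bonds, C11-C7 and C8-C2. Going round the ring, the atoms run C6, C11, C7, C5, C8, C2 and back to C6.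

Where in that ring do the reacting carbons stand? C6 and C5 are the two saturated ring atoms, and they lie across the ring from each other, with two ring atoms between them on either side. C6 is joined to the alkene carbons C11 and C2. C5 is joined to the alkene carbons C7 and C8.

What do the reacting carbons bear? C5 is a ring methylene: it carries H5 and a second, unnamed hydrogen, which stays on it. C6 carries H6 and an aryl group, a benzene ring with a cyano group meta to the point of attachment. The four alkene carbons C11, C7, C8 and C2 each carry one hydrogen and no other group.

What becomes of the ring bonds? C6-C11, C6-C2, C7-C5 and C5-C8 are drawn single in the diene, and each gains double-bond character. C11-C7 and C8-C2 are drawn double in the diene, and they become ring bonds of the arene.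

What stands at the other end? The product `N#Cc1cccc(-[c:6]2[cH:11][cH:7][cH:5][cH:8][cH:2]2)c1` has two benzene rings joined by a single bond. The new ring holds C6, C11, C7, C5, C8 and C2. C6 now carries the aryl group and no hydrogen, and each of the other five ring carbons carries one hydrogen. C5 stands para to C6. The ring with the cyano group is drawn the same on both sides of the reaction, and the bond that links it to C6 stays in place.

At B3LYP-D3(BJ)/def2-SVP in the gas phase: electronic energies, counted from the minimum at the reactant end of the path; a bond's progress is the share made of its change in Wiberg bond order between the path's two ends.

The barrier comes to 45.6 kcal/mol, the reaction energy to -6.0 kcal/mol.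

The saddle point has H6-H5 at 1.05 Å (bond order 0.40), H6-C6 at 1.50 Å (bond order 0.46) and C5-H5 at 1.46 Å (bond order 0.48).

At the saddle point the three forming and breaking bonds have come 46% of their way on the mean; its class, 45 steps computed alike, has a median of 47%, with eight of ten from 46% to 48%: this step lies at the lower edge of that span.

Of these steps the half with a reaction energy of -3.4 kcal/mol or under has its saddle points at a median of 46%, the other half at 48%: in this class the bonds have come less far at the saddle points of the more downhill steps; this step is of the more downhill half.

Its class beside two others computed alike, in the order of their median reaction energies; each gives that median and the median of how far the bonds have come at the saddle points: a 1,3-dipolar cycloaddition of an azomethine imine to an alkene, 120 steps: -37.5 kcal/mol, 31%; a cycloreversion of a primary ozonide to a carbonyl oxide and a carbonyl compound, 32 steps: -10.1 kcal/mol, 54%; this step's class, 45 steps: -3.4 kcal/mol, 47%.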